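Notes to self on `C#C[C:8](=[C:7]=O)[CH3:6]>>C#C[C:8]([CH:7]=O)=[CH2:6]`. The forecaster thought at once of a hydrogen shift inside a tight ring. The forecaster pictured H6 bridging C6 and C7 while both hang on C8. A hydrogen moving across so short a span should lack the good orbital overlap of longer shifts, so the forecaster expected an intrinsically very tall barrier. The forecaster reasoned that C7 is electron poor and would take the hydrogen somewhat more readily than a plain alkene carbon would. The forecaster thought that the ethynyl group on C8 would help the developing unsaturation a bit. To the forecaster the tightness of the bridged ring was the deciding cost, and the barrier guess should be read with that in mind. For the geometry, the forecaster expected the hydrogen to sit about evenly between the two carbons. The forecaster argued that the constrained ring would leave only a slight difference between the two partial bonds, with the breaking bond expected to be the slightly longer one. The forecaster concluded that the transition state would be central.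

Now what I can read off the drawings myself. The reactant is `C#C[C:8](=[C:7]=O)[CH3:6]` and the product is `C#C[C:8]([CH:7]=O)=[CH2:6]`. Between the two pictures C6-H6 breaks and C7-H6 forms. C8-C6 rises to a double bond, and C8-C7 drops to a single bond. The reacting atoms H6, C6, C8 and C7 make a ring of four at the saddle point. The alkyne on C8 is drawn the same on both sides.

The saddle point and the energies are the RGD1 data set's: electronic energies at B3LYP-D3/TZVP in the gas phase, each side as the set optimised it. The set assigned the saddle point to this reaction with a trained classifier and reports no path followed from it at a DFT level. Bond orders (Wiberg, IAO basis) and IAO charges are ours, at B3LYP-D3(BJ)/def2-SVP on the set's geometries.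

Geometry of the hydrogen bridge comes up as the opening question. The calculation gives C7-H6 at 1.38 Å and C6-H6 at 1.55 Å at the transition state. In bond orders the calculation gives C7-H6 with a bond order of 0.48 and C6-H6 with a bond order of 0.41. The carbon skeleton shows C8-C6 with a bond order of 1.25 and C8-C7 with a bond order of 1.34. On how far each bond to hydrogen has come: C7-H6 has made 53% of its change in bond order, and C6-H6 has made 58% of its change in bond order. Worth keeping beside that: C6-H6 and C7-H6 are about equally far along at the transition state. For the charges the calculation gives H6 with a charge of 0.07 e at the transition state, C6 with a charge of -0.20 e and C7 with a charge of 0.30 e.

Then the energies. The calculation gives a 69.3 kcal/mol barrier above the reactant. For the balance between the two sides it gives a 1.2 kcal/mol reaction energy. The way back has a reverse barrier of 68.1 kcal/mol above the product.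

Verdicts, item by item. On the forming bond: the blind forecast of 1.42 Å for C7-H6 at the transition state was 0.04 Å too long, which counts as a hit. On the breaking bond: the forecast of 1.48 Å for C6-H6 was 0.07 Å too short, which counts as a hit. On the character of the saddle point: the blind forecast that the transition state would be central holds: the transition state is central. On the height: the blind forecast of 68.0 kcal/mol for the barrier was 1.3 kcal/mol too low, which counts as a hit.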